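`C[C:9]([CH:4]=[CH2:3])=[CH2:1].O=[N+]([O-])[CH:2]=[CH2:5]`

The single change is the group on C9 of the diene: a methyl group in `C=CC(=C)C`, a trimethylsilyl group in `C=CC(=C)[Si](C)(C)C`. The other reactant, `C=C[N+](=O)[O-]`, is the same in both, and the labelled reaction of the methyl member reads `C[C:9]([CH:4]=[CH2:3])=[CH2:1].O=[N+]([O-])[CH:2]=[CH2:5]>>C[C:9]1=[CH:4][CH2:3][C@H:2]([N+](=O)[O-])[CH2:5][CH2:1]1`.

Where does the varied group sit relative to the reacting atoms? C9 takes up no new bond itself. It is an inner carbon of the diene, joined directly to C1, the methylene end that bonds to C5. The other diene end, C3, is separated from C9 by C4, and it bonds to C2, the carbon that carries the nitro group. In the drawn structures C3-C2 and C1-C5 form, C4-C9 rises to a double bond, and C3-C4, C9-C1 and C2-C5 each drop to a single bond. In both members the reacting atoms form a ring of six atoms at the transition state, and both are endo.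

What does the exchange do to the barrier? How do the two new bonds stand at each transition state? Where does each reaction end?

For the energies, the level is ωB97M-V/def2-TZVP//B3LYP-D3(BJ)/def2-SVP in the gas phase and the energies are given in electronic energy, unless something else is named; a barrier is counted from the separated molecules. According to the calculation, going from the methyl member to the trimethylsilyl member lowers the barrier in electronic energy above the separated molecules at ωB97M-V/def2-TZVP//B3LYP-D3(BJ)/def2-SVP in the gas phase by 2.9 kcal/mol, from 14.5 kcal/mol to 11.6 kcal/mol.

The varied group stands next to C1. The bond to ask about at this point is C1-C5, set against C3-C2 at the other end of the diene. For what follows, the bond orders are of Wiberg's kind, in the IAO basis, at B3LYP-D3(BJ)/def2-SVP. In the optimised structure, C1-C5 at the transition state of the methyl member, 2.10 Å, is shorter than C3-C2, 2.49 Å, and at the transition state of the methyl member, C1-C5 is further along than C3-C2.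

How does the silyl member look at the same two bonds? There C3-C2 at the transition state of the trimethylsilyl member, 2.48 Å, is longer than C1-C5, 2.11 Å, and C1-C5 is further along than C3-C2 at the transition state of the trimethylsilyl member.

Set side by side, the two members are about the same in the C3-C2 distance, the C1-C5 distance, the mean share of their change in bond order that the two forming bonds have made and the synchronicity, all at the transition state. As for the place of the saddle point on the path, the transition state is early in both members.

Where does each step end? The products are `C[C:9]1=[CH:4][CH2:3][C@H:2]([N+](=O)[O-])[CH2:5][CH2:1]1` and `C[Si](C)(C)[C:9]1=[CH:4][CH2:3][C@H:2]([N+](=O)[O-])[CH2:5][CH2:1]1`, each a cyclohexene ring of six atoms that keeps its group on C9, and the computed result is that the reaction energy in electronic energy between the separate, relaxed molecules of the two sides at ωB97M-V/def2-TZVP//B3LYP-D3(BJ)/def2-SVP in the gas phase for the methyl member, -51.3 kcal/mol, is higher than that for the trimethylsilyl member, -52.4 kcal/mol.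

What remains is the same pair of barriers taken with the method of the geometries itself: the barrier in electronic energy above the separated molecules at B3LYP-D3(BJ)/def2-SVP in the gas phase for the trimethylsilyl member, 3.4 kcal/mol, is lower than that for the methyl member, 6.9 kcal/mol.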